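Start with what sits on the atoms that react. Take the smaller partner, `[CH:9]#[N+:3][NH-:4]`. C9 carries one hydrogen and is triple-bonded to N3. N3 bears the formal positive charge and carries no hydrogen. Its neighbour N4 carries one hydrogen and bears the formal negative charge.

Now the alkene, `C/[CH:5]=[CH:8]/C1OCCO1`. You will find a methyl group on C5. On C8 sits a ring, attached through its carbon between two oxygen atoms. That ring has five members, and it takes no part in the bond changes drawn here.

Put the two side by side and you have the whole change: `[CH:9]#[N+:3][NH-:4].C/[CH:5]=[CH:8]/C1OCCO1>>C[C@@H:5]1[NH:4][N:3]=[CH:9][C@H:8]1C1OCCO1`.

The step drawn here, read from left to right, is a 1,3-dipolar cycloaddition of a nitrile imine to an alkene.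

What can you read off this drawing? Two bonds form, C9-C8 and N4-C5. They close a new ring of five atoms: C5, N4, N3, C9 and C8. C8-C5 drops to a single bond. C9-N3 is drawn triple on the left and double on the right. N4 keeps its hydrogen, C9 keeps its own, and the methyl group stays on C5. The formal charges on N3 and N4 are gone from the drawn product, and C5 and C8 are now both stereocentres.

Two conventions for what comes: what follows is electronic energy at B3LYP-D3(BJ)/def2-SVP in the gas phase, with each barrier counted from the complex of the two partners, wherever nothing else is named; and by bond order is meant the Wiberg bond order in the IAO basis, by charge the IAO charge.

Now walk along the path with your eye on C9, C8, N4 and C5. Where does the transition state lie? 33% of the stretch of the path in which the bonds change lies before the transition state.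

What do you see at that spot on C9-C8 and N4-C5? Once 33% of the stretch of the path in which the bonds change lies behind, the electronic energy at B3LYP-D3(BJ)/def2-SVP in the gas phase has come to 12.1 kcal/mol above the complex of the two partners; C9-C8 measures 2.30 Å (bond order 0.25), N4-C5 measures 2.43 Å (0.22).

And how high is the barrier? The calculation gives a 12.1 kcal/mol barrier at B3LYP-D3(BJ)/def2-SVP in the gas phase, in electronic energy, above the complex of the two partners. Right beside it stands a 13.1 kcal/mol barrier at ωB97M-V/def2-TZVP//B3LYP-D3(BJ)/def2-SVP in the gas phase, in electronic energy, above the complex of the two partners.

Is this transition state early or late? Early or late is judged here by the bond orders: on average the two forming bonds have come 24% of their way at the transition state (early under 40%, late over 60%), which makes it early; the place on the way, in per cent of the stretch, is a second measure.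

Along the path the bonds change in one stage.

Stay with C9-C8 and N4-C5, and move on along the path towards the product side. Once 98% of the stretch of the path in which the bonds change lies behind, the electronic energy at B3LYP-D3(BJ)/def2-SVP in the gas phase has come to 41.4 kcal/mol below the complex of the two partners; C9-C8 measures 1.57 Å (bond order 0.96), N4-C5 measures 1.70 Å (0.88).

From the point at 98% of that stretch the energy has 14.6 kcal/mol yet to fall to the minimum at the product end of the path. The step as a whole has a -56.0 kcal/mol reaction energy at B3LYP-D3(BJ)/def2-SVP in the gas phase, in electronic energy, between the minima at the two ends of the path.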